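`[CH:2]#[N+:6][O-:8].O=C1CCC[CH:7]=[C:5]1F`

Which bonds have to be made and broken among C2, N6, O8, C5 and C7 in `[CH:2]#[N+:6][O-:8].O=C1CCC[CH:7]=[C:5]1F>>O=C1CCC[C@H:7]2[O:8][N:6]=[CH:2][C@@:5]12F`?

The step drawn here, read from left to right, is a 1,3-dipolar cycloaddition of a nitrile oxide to an alkene.

What are the two molecules? The nitrile oxide is `[CH:2]#[N+:6][O-:8]`: C2 carries one hydrogen and a triple bond to N6, N6 carries a formal positive charge, and O8, bonded to N6, carries a formal negative charge. The alkene is `O=C1CCC[CH:7]=[C:5]1F`, a ketone with a six-membered ring that holds the C5-C7 double bond.

What sits at the alkene carbons? C5 carries the fluorine and is bonded to the carbonyl carbon. C7 carries one hydrogen and is bonded to a methylene group of the ring.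

Which bonds change as drawn? Two bonds form: C2-C5 and O8-C7. C5-C7 drops to a single bond, and C2-N6 goes from a triple to a double bond.

What does the product look like? In `O=C1CCC[C@H:7]2[O:8][N:6]=[CH:2][C@@:5]12F`, C2, N6, O8, C7 and C5 make up a five-membered ring with no formal charges, and this ring shares C5-C7 with the six-membered ring. C5 and C7 are drawn as stereocentres.

The barriers told here are electronic energies, all at B3LYP-D3(BJ)/def2-SVP; the geometries are those optimised in the gas phase, and a solvent model enters by single-point energies on them; the zero of every barrier is the separated molecules. From the gas phase to a conductor-like polarizable continuum model of acetonitrile this step's barrier goes from 10.7 kcal/mol to 13.1 kcal/mol: a change of +2.4 kcal/mol. Taking the 1,540 counted steps of the class together, eight of ten shifts lie from +0.8 kcal/mol to +3.0 kcal/mol, around a median of +1.6 kcal/mol; this step, itself counted, lies within that span. With a further step of the class in view, add 1.6 kcal/mol to the value in the gas phase, and the result estimates that step's barrier in the conductor-like model of acetonitrile, in most cases within 1.4 kcal/mol, the span's greatest distance from the median; no error of a continuum model is in that margin, only the spread of the shift; more than half of the median shift is margin here (1.4 kcal/mol of 1.6 kcal/mol): the direction carries to a further step, the size much less so. Carried out on this step, the rule gives 10.7 kcal/mol plus 1.6 kcal/mol, that is 12.3 kcal/mol, beside 13.1 kcal/mol computed in the conductor-like model of acetonitrile, and that leaves 0.8 kcal/mol, inside the margin; without the 1.6 kcal/mol of the rule the gap is 2.4 kcal/mol.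

How often such an estimate holds was counted on some computed cases of the class; for further cases it may hold less often.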